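The question: in the step `O=[C:4]=[CH:5]F.CC(C)[CH:7]=[C:2]=O>>CC(C)[C@H:7]1[C:4](=O)[C@@H:5](F)[C:2]1=O`, what becomes of C5-C2, C4-C7, C5-C4 and C7-C2, and what barrier does the calculation give for it among the steps of its class?

The step drawn here, read from left to right, is a [2+2] cycloaddition of two ketenes to a cyclobutane-1,3-dione.

Two bonds form, C5-C2 and C4-C7. C5-C4 and C7-C2 are double bonds in the ketenes as drawn, and each drops to a single bond. Nothing on this list breaks. One molecule, `O=[C:4]=[CH:5]F`, is a fluorinated ketene. C4 is its central carbon, with a double bond to oxygen and a double bond to C5, and it carries no other group. C5 is its terminal carbon and bears one hydrogen and one fluorine atom. The other molecule, `CC(C)[CH:7]=[C:2]=O`, is a ketene with an isopropyl group. C2 is its central carbon, doubly bonded to oxygen and to C7. C7 is its terminal carbon and bears one hydrogen and the isopropyl group. Each new bond joins a central carbon to the terminal carbon of the other molecule: C5-C2 links the fluorine-bearing carbon to the central carbon of the isopropyl ketene, and C4-C7 links the central carbon of the fluorinated ketene to the isopropyl-bearing carbon. The product holds a new four-membered ring of carbon atoms in the sequence C7, C4, C5, C2. C4 and C2 face each other across it as ketone carbons, each with its double bond to oxygen, while C5 bears hydrogen and fluorine and C7 bears hydrogen and isopropyl, both drawn as stereocentres.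

Both barriers are electronic energies in the gas phase, counted from the complex of the two partners, on geometries from B3LYP-D3(BJ)/def2-SVP. From the separated molecules this step's barrier at B3LYP-D3(BJ)/def2-SVP reads 0.2 kcal/mol; they first bind to a complex 4.5 kcal/mol below them, and from that complex the barriers here are counted. The depth of the complex is no sharp number here: in a double-zeta basis close partners borrow each other's basis functions, and that lowers both the complex and the transition state by a few kcal/mol against the separated molecules. 4.7 kcal/mol at B3LYP-D3(BJ)/def2-SVP, 5.3 kcal/mol at B3LYP-D3(BJ)/def2-TZVP: this step's barrier moves by +0.6 kcal/mol between the two. That move has a median of +1.1 kcal/mol in its class (102 steps computed alike) and runs from +0.2 kcal/mol to +1.9 kcal/mol in eight of ten: this step lies inside that span. Add the class's median to a barrier at B3LYP-D3(BJ)/def2-SVP: in eight of ten or more of these steps the sum lay within 0.9 kcal/mol of the barrier at B3LYP-D3(BJ)/def2-TZVP; on a next step of the class allow for as much. This step's own sum, 5.8 kcal/mol, misses its barrier at B3LYP-D3(BJ)/def2-TZVP by 0.5 kcal/mol: within the allowance; with nothing added the two barriers lie 0.6 kcal/mol apart; this step is itself among the 102 steps counted.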